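A: We begin at the reactant end of the path, with the left side of this scheme as drawn: `C[N+:8](=[CH2:5])[CH-:10]/[CH:1]=[C:6](/Oc1ccccc1)[CH3:2]>>C[N:8]([CH3:5])/[CH:10]=[CH:1]\[C:6](Oc1ccccc1)=[CH2:2]`.

B: Read me the left side.

A: N8 carries a methyl group, a double bond to the methylene carbon C5, and a single bond to C10. N8 has the formal positive charge and C10 the formal negative one. C10 is joined to C1, C1 is double-bonded to C6, and C6 bears a phenoxy group and the methyl carbon C2. H2 is one of the hydrogens on C2.

B: Now the right side.

A: The former H2 sits on C5, so C5 is a methyl group on N8, and N8 now carries two methyl groups and C10. C10 is double-bonded to C1, C1 is singly bonded to C6, and C6 is double-bonded to C2, a methylene end. The phenoxy group stays on C6, and the formal charges are gone.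

B: Name the step.

A: The step drawn here, read from left to right, is a [1,6] shift of hydrogen from a methyl group, cis to the dipole on the far carbon of the vinyl group, to the methylene end of a vinyl azomethine ylide, giving an N-methyl-1-aminodiene.

B: Trace the chain that H2 has to span.

A: From C2 it runs through C6, C1, C10 and N8 to C5.

B: Then list the bonds.

A: H2-C2 breaks and H2-C5 forms. As drawn, C2-C6 rises to a double bond, C1-C10 rises to a double bond, C6-C1 drops to a single bond and N8-C5 drops to a single bond. Along the path the bonds change in one stage.

B: Give me the terms of the count.

A: Here the level is B3LYP-D3(BJ)/def2-SVP in the gas phase, energies are told in electronic energy and a barrier is measured from the minimum at the reactant end of the path, save where something else is named. By bond order is meant the Wiberg bond order in the IAO basis.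

B: Take H2-C5 and H2-C2 on the climb.

A: At those two bonds, the point at 26% of the stretch of the path in which the bonds change has an electronic energy at B3LYP-D3(BJ)/def2-SVP in the gas phase of 2.2 kcal/mol above the minimum at the reactant end of the path, with 1.73 Å for H2-C5 (bond order 0.19), 1.17 Å for H2-C2 (0.75).

B: How high is the barrier?

A: The calculation gives a barrier of 3.1 kcal/mol at B3LYP-D3(BJ)/def2-SVP in the gas phase, in electronic energy, above the minimum at the reactant end of the path. Beside it stands a barrier of 6.0 kcal/mol at ωB97M-V/def2-TZVP//B3LYP-D3(BJ)/def2-SVP in the gas phase, in electronic energy, above the minimum at the reactant end of the path.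

B: Where does the transition state lie?

A: 40% of the stretch of the path in which the bonds change lies before the transition state. Judged by how far the bond changes have come at the transition state, 32% on average (under 40% early, over 60% late), the transition state is early; the per cent of the stretch says where it lies on the way, which is another measure.

B: What do H2-C5 and H2-C2 look like beyond the transition state?

A: The point at 76% of the stretch of the path in which the bonds change has an electronic energy at B3LYP-D3(BJ)/def2-SVP in the gas phase of 12.7 kcal/mol below the minimum at the reactant end of the path, with 1.12 Å for H2-C5 (bond order 0.84), 1.78 Å for H2-C2 (0.10). The point at 76% of that stretch is not the path's end: its energy stands 10.1 kcal/mol above the minimum at the product end of the path. The step as drawn has a -22.8 kcal/mol reaction energy at B3LYP-D3(BJ)/def2-SVP in the gas phase, in electronic energy, between the minima at the two ends of the path.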